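`COc1cccc([C:3]2=[C:2](C#N)[C:6](=[O:8])[C:10](=[O:7])[O:9]2)c1`

At sight of the structures the eye goes to a five-membered ring holding two neighbouring carbonyl carbons, C6 and C10: `COc1cccc([C:3]2=[C:2](C#N)[C:6](=[O:8])[C:10](=[O:7])[O:9]2)c1>>COc1cccc([C:3]([C:2](C#N)=[C:6]=[O:8])=[O:9])c1.[C-:10]#[O+:7]`. The step drawn here, read from left to right, is a loss of carbon monoxide from a furan-2,3-dione to an alpha-oxoketene.

The ring consists of O9, C3, C2, C6 and C10. C2 bears the cyano group, C3 bears the methoxyphenyl ring, and C10 carries O7. The two bonds that break are O9-C10 and C10-C6, so C10 departs with O7 and the four remaining ring atoms open into a chain. In that chain O9-C3 rises to a double bond, C2-C3 drops to a single bond, and C6-C2 rises to a double bond, which gives the ketene unit, while in the departing fragment C10-O7 rises to a triple bond.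

The forecaster reasoned that two sigma bonds and a ring would have to be paid for in the barrier. It expected delocalisation in the open product and the stability of carbon monoxide to temper that cost. The barrier was expected to emerge from the balance of these opposing terms. The forecaster assumed an overall energy change close to neutral or mildly uphill, so the transition state should sit about midway along the path. The forecaster pictured the leaving carbon monoxide pulling electron density from O9 onto C10, while C6 would stay attached. O9-C10 should then be the longer of the two ring bonds at the saddle point. The ring should be clearly opened there, but the fragment should not yet be free.

The geometries come next, beginning at the start of the path. The optimised reactant has an O9-C10 distance of 1.40 Å at the reactant end of the path and a C10-C6 distance of 1.55 Å. The structure at the top of the path has an O9-C10 distance of 2.19 Å at the transition state. The forecast of 2.05 Å for O9-C10 came out 0.14 Å too short, which counts as a hit. The same structure has a C10-C6 distance of 2.21 Å. The forecast of 1.85 Å for C10-C6 came out 0.36 Å too short.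

Distances alone leave open how the electrons are shared out at this point, and the bond orders speak to that. By bond order is meant the Wiberg bond order in the IAO basis, by charge the IAO charge, at B3LYP-D3(BJ)/def2-SVP. The two ring bonds that break stand at O9-C10 with a bond order of 0.17 at the transition state and C10-C6 with a bond order of 0.26. Around them the calculation has O9-C3 with a bond order of 1.67, C6-C2 with a bond order of 1.39 and C6-O8 with a bond order of 2.05. The departing fragment shows C10-O7 with a bond order of 2.45, and the remaining chain shows C2-C3 with a bond order of 1.07.

Charges at three ring atoms can be set side by side, each at both ends of this stretch of the path. The ring oxygen carries a charge of -0.30 e on O9 at the reactant end of the path, then a charge of -0.40 e on O9 at the transition state. The carbon that departs carries a charge of 0.47 e on C10 at the reactant end of the path, then a charge of 0.24 e on C10 at the transition state. Its carbonyl neighbour in the ring carries a charge of 0.30 e on C6 at the reactant end of the path, then a charge of 0.47 e on C6 at the transition state. The forecast that electron density would be pulled from O9 does not hold: C10 gains density, but so does O9.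

How far have the two breaking bonds come at the top of the path? O9-C10 has covered 83% of the way to its product bond order, and C10-C6 has covered 70% of the way to its product bond order. The two breaking bonds have made 77% of their change in bond order on average. The pair shows a synchronicity of 0.92 at the transition state. The blind forecast that the transition state would be central does not hold: the saddle point is late. As for the course of the change, along the path the bonds change in one stage, and along the path O9-C10 changes before C10-C6.

The remaining question is one of energy. What follows is electronic energy at ωB97M-V/def2-TZVP on geometries from B3LYP-D3(BJ)/def2-SVP in the gas phase wherever nothing else is named, with each barrier counted from the minimum at the reactant end of the path. The step as drawn comes with a reaction energy of 15.8 kcal/mol in electronic energy between the minima at the two ends of the path at ωB97M-V/def2-TZVP//B3LYP-D3(BJ)/def2-SVP in the gas phase. At this level the step is further uphill than the forecaster assumed. For the climb to the saddle point, the calculation gives a 29.9 kcal/mol barrier in electronic energy above the minimum at the reactant end of the path at ωB97M-V/def2-TZVP//B3LYP-D3(BJ)/def2-SVP in the gas phase. The blind forecast of 32.0 kcal/mol for the barrier in electronic energy above the minimum at the reactant end of the path at ωB97M-V/def2-TZVP//B3LYP-D3(BJ)/def2-SVP in the gas phase came out 2.1 kcal/mol too high.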